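The reaction as drawn is `C1C[C:4](=[O+:7][O-:9])C1.Cc1cccc([SH:1])c1>>Cc1cccc([S:1][C:4]2([O:7][OH:9])CCC2)c1`. Next to the reacting atoms stand, on one side, two methylene groups of a four-membered ring, both bonded to C4, and, on the other, a benzene ring that carries S1 and, in the meta position to it, a methyl group. As drawn, from left to right, this step is an addition of the S-H bond of a single thiol molecule across a carbonyl oxide, computed in the gas phase. The carbonyl oxide is a neutral molecule with two formal charges: C4 is double-bonded to O7, O7 bears the positive charge and a single bond to O9, and O9 bears the negative charge. In the thiol, the second reactant, H1 sits on S1. The product is one neutral molecule with no formal charges, and it holds a hydroperoxy group, made up of O7, O9 and H1, and an arylthio group on the same carbon. C4 there has four single bonds: to S1, to O7 and to the two ring methylene groups. C4-S1 and O9-H1 are the new bonds. S1-H1 breaks. C4-O7 drops to a single bond. By reaction energy is meant the difference between the separate, relaxed molecules of the two sides; the energies are electronic, in the gas phase; the two levels differ in how the energy is computed, not in the structures: the geometries are those of B3LYP-D3(BJ)/def2-SVP. The reaction energy of this step is -51.2 kcal/mol at M06-2X/def2-TZVP, -50.7 kcal/mol at ωB97M-V/def2-TZVP: a shift of +0.5 kcal/mol. For this class (92 counted steps), shifts run from +0.7 kcal/mol to +1.2 kcal/mol in eight cases of ten, with a median of +0.9 kcal/mol; this step, one of those counted, lies under that span. For a further step of this class, the estimate of the reaction energy at ωB97M-V/def2-TZVP is the value at M06-2X/def2-TZVP plus 0.9 kcal/mol, usually to within 0.3 kcal/mol (how far that span reaches from its median); the margin tells how well the one level can stand in for the other in this class, not how accurate either is. Worked on this step, -51.2 kcal/mol plus 0.9 kcal/mol makes -50.3 kcal/mol, against -50.7 kcal/mol at ωB97M-V/def2-TZVP, a gap of 0.4 kcal/mol, outside the margin; without the median shift the two values lie 0.5 kcal/mol apart.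

How often such an estimate holds was counted on some computed cases of the class; for further cases it may hold less often.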